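The question: the nitrile oxide `[CH:1]#[N+:7][O-:4]` adds to the bromoquinone `O=C1C=CC(=O)C(Br)=C1`; what are the rival paths, how high is each barrier, and in what do their transition states differ?

The answer starts from the drawings. In the nitrile oxide, C1 bears one hydrogen and is triply bonded to N7. N7 carries the formal positive charge, and O4, bonded to N7, carries the formal negative charge. C1 and O4 are the two ends of a three-atom chain, and each end needs a carbon of the quinone. The quinone is a six-membered ring with two carbonyl groups at opposite ring positions and two carbon-carbon double bonds, each flanked by carbonyl carbons. Labelled for the double bond without bromine, it reads `O=C1C=C(Br)C(=O)[CH:2]=[CH:3]1`: C2 and C3 each bear a hydrogen. The carbonyl carbon beside C2 is bonded to the bromine-bearing carbon, and the carbonyl carbon beside C3 is bonded to a ring carbon with a hydrogen. Labelled for the other double bond, it reads `O=C1C=CC(=O)[CH:8]=[C:6]1Br`: C6 bears the bromine and C8 a hydrogen.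

Two double bonds and two orientations make a fork of four paths. On each of them two bonds form and a five-membered ring closes onto the quinone. Path 2 is drawn `[CH:1]#[N+:7][O-:4].O=C1C=C(Br)C(=O)[CH:2]=[CH:3]1>>O=C1C=C(Br)C(=O)[C@H:2]2[CH:1]=[N:7][O:4][C@@H:3]12`: C1-C2 and O4-C3 form, C2-C3 drops to a single bond, and C1-N7 drops to a double bond, as it does on every path. Path 1 is drawn `[CH:1]#[N+:7][O-:4].O=C1C=C(Br)C(=O)[CH:2]=[CH:3]1>>O=C1C=C(Br)C(=O)[C@H:2]2[O:4][N:7]=[CH:1][C@@H:3]12`: at the same double bond the chain is turned round, and C1-C3 and O4-C2 form. Path 3 is drawn `[CH:1]#[N+:7][O-:4].O=C1C=CC(=O)[CH:8]=[C:6]1Br>>O=C1C=CC(=O)[C@@H:8]2[O:4][N:7]=[CH:1][C@:6]12Br`: C1-C6 and O4-C8 form, C6-C8 drops to a single bond, C1-N7 drops to a double bond, and the bromine stands on the ring carbon bonded to C1. Path 4 is drawn `[CH:1]#[N+:7][O-:4].O=C1C=CC(=O)[CH:8]=[C:6]1Br>>O=C1C=CC(=O)[C@H:8]2[CH:1]=[N:7][O:4][C@@:6]12Br`: C1-C8 and O4-C6 form, and the bromine stands on the ring carbon bonded to O4.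

Three things are open. How far has each new bond come at its transition state? How high is each barrier? How evenly do the two new bonds share their change?

In all four transition states the reacting atoms form a ring of five atoms. For the progress of the bonds, the bond orders are of Wiberg's kind, in the IAO basis, at B3LYP-D3(BJ)/def2-SVP. At the double bond without bromine, C1-C2 has made 34% of its change in bond order at the transition state of path 2, while O4-C3 has made 25% of its change in bond order. With the chain turned round, C1-C3 has made 34% of its change in bond order at the transition state of path 1, while O4-C2 has made 24% of its change in bond order. At the bromine-bearing double bond, C1-C6 has made 35% of its change in bond order at the transition state of path 3, while O4-C8 has made 26% of its change in bond order. With the chain turned round there, C1-C8 has made 36% of its change in bond order at the transition state of path 4, while O4-C6 has made 18% of its change in bond order.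

Now the energies. For all of them, the setting, unless another is named: electronic energy, ωB97M-V/def2-TZVP//B3LYP-D3(BJ)/def2-SVP, the gas phase, with a barrier measured from the separated molecules. How high is each barrier? In rising order of the barrier in electronic energy above the separated molecules at ωB97M-V/def2-TZVP//B3LYP-D3(BJ)/def2-SVP in the gas phase: path 1, 11.0 kcal/mol, and path 2, 11.1 kcal/mol, and path 4, 11.8 kcal/mol, about the same; path 3, 13.7 kcal/mol. The two paths at the double bond without bromine stand side by side: the barrier in electronic energy above the separated molecules at ωB97M-V/def2-TZVP//B3LYP-D3(BJ)/def2-SVP in the gas phase of path 2 and that of path 1 lie 0.1 kcal/mol apart, which counts as about the same. Path 1 and path 2 lie too close to name a winner. Path 4 comes next in the comparison: the barrier in electronic energy above the separated molecules at ωB97M-V/def2-TZVP//B3LYP-D3(BJ)/def2-SVP in the gas phase of path 4 and that of path 1 lie 0.8 kcal/mol apart, which counts as about the same. For path 3, the barrier in electronic energy above the separated molecules at ωB97M-V/def2-TZVP//B3LYP-D3(BJ)/def2-SVP in the gas phase of path 3 lies 2.7 kcal/mol above that of path 1. The series as a whole has a range of 2.7 kcal/mol between the lowest and the highest value of the barrier in electronic energy above the separated molecules at ωB97M-V/def2-TZVP//B3LYP-D3(BJ)/def2-SVP in the gas phase in the series.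

What do the four products release? In rising order of the reaction energy in electronic energy between the separate, relaxed molecules of the two sides at ωB97M-V/def2-TZVP//B3LYP-D3(BJ)/def2-SVP in the gas phase: path 4, -41.9 kcal/mol; path 1, -40.6 kcal/mol, and path 2, -40.3 kcal/mol, about the same; path 3, -37.8 kcal/mol.

Where do the saddle points stand on their paths? The transition state is early in all four paths. On average the two forming bonds stand at 29% of their change in bond order at the transition state of path 2, and on average the two forming bonds stand at 29% of their change in bond order at the transition state of path 1. On average the two forming bonds stand at 30% of their change in bond order at the transition state of path 3, and on average the two forming bonds stand at 27% of their change in bond order at the transition state of path 4.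

How evenly do the new bonds share the change? In rising order of the synchronicity at the transition state: path 4, 0.67; path 1, 0.82, and path 2, 0.84, and path 3, 0.86, about the same. For the pair of bonds on the path with bromine on the oxygen-bearing carbon, at the transition state of path 4, O4-C6 is less advanced than C1-C8.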